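The step as drawn, `CCO[C:5](=[O:6])[C@H:3](C)[Si:4](C)(C)C>>CCO/[C:5]([O:6][Si:4](C)(C)C)=[CH:3]\C`, starts from an ethyl ester with a trimethylsilyl group on the carbon next to the carbonyl. As drawn, from left to right, this step is a 1,3-shift of a silyl group from carbon to oxygen. C3 is the carbon next to the carbonyl, a stereocentre as drawn. It carries four different groups: a methyl group, one hydrogen, the silicon Si4 and the carbonyl carbon C5. Si4 carries three methyl groups besides C3. C5 carries the carbonyl oxygen O6 and the ethoxy oxygen. In the reactant Si4 and O6 are not bonded to each other; they stand at the two ends of the chain Si4, C3, C5, O6. Both molecules are neutral, with no formal charge drawn, and they are isomers, built from the same atoms. Four bonds change in this step, all of them within that chain. Si4-C3 breaks and Si4-O6 forms. C3-C5 rises to a double bond, and C5-O6 drops to a single bond. The ethoxy group stays as it is, and so do the methyl groups on silicon and the methyl group and hydrogen on C3. The product is a silyl ketene acetal. Its new features are the carbon-carbon double bond between C3 and C5 and the new silicon-oxygen bond: C5 now bears two oxygens, O6 bears the trimethylsilyl group, and C3 bears its methyl group and hydrogen. The drawing places the ethoxy oxygen and that methyl group on the same side of the double bond, and the stereocentre at C3 is gone. Electronic energies in the gas phase, barriers from the reactant at its lowest located minimum; both levels on geometries from B3LYP-D3(BJ)/def2-SVP. This step's barrier is 37.1 kcal/mol at B3LYP/def2-SVP and 37.9 kcal/mol at B3LYP-D3(BJ)/def2-SVP: it moves by +0.8 kcal/mol. For that change the class's median is +1.0 kcal/mol over 83 steps computed alike; eight of ten lie between +0.1 kcal/mol and +1.7 kcal/mol; this step lies inside that span. What to allow for on a next step of this class computed alike: 0.9 kcal/mol around the barrier at B3LYP/def2-SVP with the class's median added, as in eight of ten or more of these steps. On this step itself 37.1 kcal/mol with the median added gives 38.1 kcal/mol, 0.2 kcal/mol from the 37.9 kcal/mol at B3LYP-D3(BJ)/def2-SVP: within that allowance; taken as it is, the barrier at B3LYP/def2-SVP misses that at B3LYP-D3(BJ)/def2-SVP by 0.8 kcal/mol; this step is one of the 83 steps counted.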